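Notes to self on the formamide plus enehydrazine step. On first seeing the structures, the forecaster pictured a group transfer that would pass through a tight ring of the reacting atoms. Before its reasoning, the drawing itself, to keep the labels straight. The whole reaction is `C=[C:9](C)[NH:4]N.N[CH:5]=[O:1]>>C=[C:9](C)[O:1][C@H:5](N)[NH:4]N`. Partner A is `N[CH:5]=[O:1]`, which bears O1 and C5, and partner B is `C=[C:9](C)[NH:4]N`, which bears N4 and C9. Read off the structures: N4-C5 forms, C9-O1 forms, and N4-C9 breaks. The drawn double bond C5-O1 drops to a single bond. The reacting atoms N4, C5, O1 and C9 make a ring of four atoms at the transition state. In the product, O1 stands where N4 stood on C9, and C5 bears both its own amino group and N4.

Now the forecast, shortened. The forecaster reasoned that a ring this small would cost energy in itself. It reasoned that the lone pair on N4 would be spread onto the vinyl group, so that the bond from N4 to C9 should be reluctant to stretch. The forecaster thought the carbonyl carbon would be dulled toward attack by its own amino group. It expected some help from the nucleophilic hydrazine nitrogen and from the methyl group on C9, but it judged that neither would be enough to make the step easy. With no surroundings to steady separated charge, the forecaster expected the barrier to be high. On geometry, the forecaster argued that the breaking bond should be stretched beyond its starting length yet should still be partly intact, since it thought the new bond from C9 to O1 would have to compensate. The forecaster reasoned that nitrogen would have to be engaged with the carbonyl carbon before the old bond would let go, so it expected this forming contact to be the tighter of the two. Making and breaking should then be roughly in balance, and the transition state was expected to lie near the middle of the path.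

On to the optimised saddle point, geometry to begin with. It is a proper one, with a single imaginary frequency of 569i cm-1. For the new bond to nitrogen the structure has an N4-C5 distance of 1.54 Å at the transition state, against an N4-C5 distance of 1.44 Å at the product end of the path. The blind forecast of 1.85 Å for N4-C5 at the transition state came out 0.31 Å too long. The bond being given up shows an N4-C9 distance of 1.68 Å, starting out from an N4-C9 distance of 1.38 Å at the reactant end of the path. About that length: the blind forecast of 1.95 Å for N4-C9 at the transition state came out 0.27 Å too long. The fourth side of the ring comes out with a C9-O1 distance of 1.74 Å.

How far has each bond come? A convention note: charges are IAO charges and bond orders are Wiberg bond orders in the IAO basis, at B3LYP-D3(BJ)/def2-SVP. In those terms, N4-C5 has made 82% of its change in bond order at the transition state, and C9-O1 has made 52% of its change in bond order. For the breaking bond, N4-C9 has made 43% of its change in bond order. On these figures, making runs ahead of breaking, whereas the forecaster had expected a rough balance. As an overall figure, on average the three forming and breaking bonds stand at 59% of their change in bond order. Where the saddle point lies on the path: the blind forecast that the transition state would be central holds: the transition state is central.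

What moves in the imaginary mode is worth noting too: of the stretching of the three forming and breaking bonds in the imaginary mode, C9-O1 makes up 61%, while of the stretching of the three forming and breaking bonds in the imaginary mode, N4-C5 makes up 4%.

Energies come at the end. For these, the level is M06-2X/def2-TZVP//B3LYP-D3(BJ)/def2-SVP in the gas phase and the energies are given in electronic energy, unless something else is named; a barrier is counted from the complex of the two partners. Splitting the climb into parts, bending the partners into shape costs an electronic distortion energy of partner A of 38.8 kcal/mol at B3LYP-D3(BJ)/def2-SVP in the gas phase. The other fragment needs an electronic distortion energy of partner B of 41.9 kcal/mol at B3LYP-D3(BJ)/def2-SVP in the gas phase. Set against these is an electronic interaction energy of -24.1 kcal/mol between the two distorted partners at the transition state at B3LYP-D3(BJ)/def2-SVP in the gas phase. The step ends with a reaction energy in electronic energy between the minima at the two ends of the path at M06-2X/def2-TZVP//B3LYP-D3(BJ)/def2-SVP in the gas phase that comes to 15.7 kcal/mol. The calculation finds a barrier in electronic energy above the complex of the two partners at M06-2X/def2-TZVP//B3LYP-D3(BJ)/def2-SVP in the gas phase that comes to 66.1 kcal/mol. The blind forecast of 37.0 kcal/mol for the barrier in electronic energy above the complex of the two partners at M06-2X/def2-TZVP//B3LYP-D3(BJ)/def2-SVP in the gas phase came out 29.1 kcal/mol too low.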